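Which bonds have to be made and broken, label by label, in `CC(C)C[C:1]1=[CH:10][CH2:9][C:8](C)=[CH:6][CH2:4]1>>CC(C)C[c:1]1[cH:4][cH:6][c:8](C)[cH:9][cH:10]1.[H][H]`? As drawn, from left to right, this step is a loss of dihydrogen from a cyclohexa-1,4-diene to an arene. On the left you have one molecule, a carbon ring with an isobutyl group on C1 and a methyl group on C8. On the right you have two molecules, the arene and dihydrogen. What is new on the product side? One bond, H4-H9, which joins two hydrogen atoms that start on different carbons. What is gone? H4-C4 and C9-H9, two carbon-hydrogen bonds. Where do those two hydrogens sit? C4 and C9 are the two ring methylene carbons of the reactant, with two ring atoms between them in either direction. Each holds two hydrogens on the left and one on the right, and neither bears a carbon substituent outside the ring. And the ring bonds? You see C6-C8 and C10-C1 drawn double in the reactant and the other four drawn single. C4-C6, C4-C1, C8-C9 and C9-C10 gain double-bond character in the arene, whose six ring bonds are all drawn alike. In this class one molecule becomes two; a single level serves throughout, B3LYP-D3(BJ)/def2-SVP in the gas phase, for geometries and harmonic frequencies too; both reaction energies are differences between the separate, relaxed molecules of the two sides, product side less reactant side; 298.15 K, every species an ideal gas at 1 atm. This step's reaction energy is 0.0 kcal/mol in electronic energy and -15.6 kcal/mol in free energy: a correction of -15.6 kcal/mol. By itself the entropy term is -10.0 kcal/mol: each of the two products has translation and rotation of its own, where the one reactant had a single share; the remaining -5.6 kcal/mol of the correction comes from zero-point energy and thermal enthalpy. Whatever the class, over 8,144 computed steps in which one molecule becomes two, the largest with 24 non-hydrogen atoms, the correction has a median of -15.1 kcal/mol, and four in five lie between -17.1 kcal/mol and -13.3 kcal/mol; where no class is known, take 15.1 kcal/mol off the electronic reaction energy and keep a margin of 2.0 kcal/mol. The margin is too narrow for some kinds of splitting, though, which take off about 18 kcal/mol. For the 117 steps counted in this class alone the correction has a median of -13.8 kcal/mol and spans -15.3 kcal/mol to -13.3 kcal/mol in four cases of five; the step told here stands under that range. For a further step of the class: take 13.8 kcal/mol off its electronic reaction energy to obtain the one in free energy; margin 1.5 kcal/mol, that range's farthest reach from its median; the margins told here describe the correction's spread, not the reaction energy's accuracy. This step by the coarser rule: -15.1 kcal/mol, against -15.6 kcal/mol from the calculation, a gap of 0.5 kcal/mol, inside that rule's margin of 2.0 kcal/mol. The class's rule yields 0.0 kcal/mol less 13.8 kcal/mol, that is -13.8 kcal/mol, and leaves 1.8 kcal/mol to the computed -15.6 kcal/mol: outside the class's margin of 1.5 kcal/mol; on this step the rule by the count of molecules is the closer of the two.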